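In the reactant `c1ccc(-[n:4]2[n:6][n:3][c:9](C3CC3)[n:2]2)cc1`, a phenyl group sits on N4 and a cyclopropyl group sits on C9, and the five-membered ring has no other substituents. The other side of the arrow holds `c1ccc([N-:4][N+:2]#[C:9]C2CC2)cc1` and `[N:6]#[N:3]`. The step drawn here, read from left to right, is a loss of dinitrogen from a 2,5-disubstituted tetrazole to a nitrile imine.

Now the atoms one by one. The ring runs N4, N6, N3, C9, N2 and back to N4: four nitrogens and one carbon. N4 carries the phenyl group and has N6 and N2 as ring neighbours. C9 carries the cyclopropyl group, joined through one carbon of that three-membered ring, and has N3 and N2 as ring neighbours. N2 stands between the two substituted atoms and bears no group. N6 and N3 are bonded to each other and bear no group either. So each substituted atom has one ring neighbour that leaves as dinitrogen and one ring neighbour, N2, that stays.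

Two bonds break, C9-N3 and N4-N6. Both lie in the ring, and cutting both opens it and takes out N6 and N3 as one unit. Those two atoms are bonded to each other in the reactant, and N6-N3 is the triple bond of dinitrogen on the product side. Every bond in the products joins atoms that are already bonded in the reactant. C9-N2 is drawn as a triple bond in the product, with the cyclopropyl group still on C9. N2 carries a formal plus charge there and N4 a formal minus charge, with the phenyl group still on N4. The reactant as drawn has no formal charges, and the two charges of the open-chain product cancel. N4 and N2 stay joined, so the chain of phenyl group, N4, N2, C9 and cyclopropyl group is what remains of the reactant once dinitrogen has gone. The phenyl group and the cyclopropyl group stand at the two ends of that chain, and neither group has a bond among those that change.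

A bond's progress is the share made of its change in Wiberg bond order from end to end of the path; the energies, electronic, in the gas phase, at B3LYP-D3(BJ)/def2-SVP, count from the minimum at the reactant end of the path. 39.9 kcal/mol up to the saddle point, +18.1 kcal/mol from end to end of the path. The saddle point has C9-N3 at 1.79 Å (bond order 0.53) and N4-N6 at 2.15 Å (bond order 0.33). 67%: so far, on the mean, the two breaking bonds have come at the saddle point; over 256 steps of the class, computed alike, the median is 68%, and the middle eight tenths run from 67% to 70%: this step lies at the lower edge of that span, within a point of its end. Halved at the median of their reaction energies, +19.1 kcal/mol, these steps show a median of 68% at the saddle points of the less uphill half and of 68% in the other half: within a point of each other: in this class the two halves do not part; this step is of the less uphill half. Its class beside two others computed alike, in the order of their median reaction energies; each gives that median and the median of how far the bonds have come at the saddle points: a gas-phase four-centre addition of a single alcohol molecule across the two carbons of a ketene, 30 steps: -38.7 kcal/mol, 46%; a 1,3-dipolar cycloaddition of a nitrile sulfide to a carbonyl group, 56 steps: -23.5 kcal/mol, 32%; this step's class, 256 steps: +19.1 kcal/mol, 68%. A next step of this step's class has 2 points to allow for around the class's median: eight of ten or more of its steps keep within that. At the more reliable ωB97M-V/def2-TZVP the median reaction energy for the 1,3-dipolar cycloaddition of a nitrile sulfide to a carbonyl group would be about -36 kcal/mol in place of -23.5 kcal/mol.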